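How far along its path does the saddle point of this step lie, how does that position go with the reaction energy inside its class and from class to class, and does this step go with its class?

The groups at the reacting atoms are read from the reaction as drawn, `CC[C:3](=[O:8])/[CH:5]=[C:2](/C)[O:1][C:6](=O)c1ccccn1>>CC/[C:3]([O:8][C:6](=O)c1ccccn1)=[CH:5]/[C:2](C)=[O:1]`. C3 carries an ethyl group, C2 carries a methyl group, and C5, the carbon between them, carries one hydrogen. C6 is a carbonyl carbon: it carries a doubly bonded oxygen of its own and a pyridine ring, joined through the ring carbon next to the ring nitrogen. The step drawn here, read from left to right, is a 1,5-shift of an acyl group between the two oxygens of an enol ester of a 1,3-dicarbonyl compound.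

The reactant `CC[C:3](=[O:8])/[CH:5]=[C:2](/C)[O:1][C:6](=O)c1ccccn1` is the enol ester: O1 is bonded to C2, one end of the carbon-carbon double bond between C5 and C2, and links that carbon to the acyl carbon C6. At the other end of the chain, C3 is a ketone carbon with O8 as its carbonyl oxygen. The product `CC/[C:3](=[CH:5]/[C:2](C)=[O:1])[O:8][C:6](=O)c1ccccn1` holds the same atoms in a new arrangement: O8 links C3 to C6, the carbon-carbon double bond lies between C3 and C5, and C2 is the ketone carbon with O1 as its carbonyl oxygen. The ketone carbon of the reactant bears the ethyl group, and the ketone carbon of the product bears the methyl group.

Two bonds at C6 carry the shift: O8-C6 forms and O1-C6 breaks. In the same step, the four bonds of the chain change their order: C3-C5 rises to a double bond, C2-O1 rises to a double bond, O8-C3 drops to a single bond, and C5-C2 drops to a single bond. The chain of O1, C2, C5, C3 and O8 stays connected throughout, and the acyl group moves along it from O1 to O8 as a unit. C6 keeps its carbonyl oxygen and its pyridine ring in both structures, and C5 keeps its hydrogen.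

Counted from the minimum at the reactant end of the path, the energies are electronic, at B3LYP-D3(BJ)/def2-SVP in the gas phase; how far a bond has come is measured by the share made of its change in Wiberg bond order from end to end of the path. This step's barrier is 13.5 kcal/mol and its reaction energy +0.5 kcal/mol. The saddle point has O8-C6 at 1.67 Å (bond order 0.54) and O1-C6 at 1.67 Å (bond order 0.54). 50%: so far, on the mean, the two forming and breaking bonds have come at the saddle point; over 73 steps of the class, computed alike, the median is 50%, and the middle eight tenths run from 49% to 51%: this step lies at that median. Halved at the median of their reaction energies, +0.3 kcal/mol, these steps show a median of 50% at the saddle points of the half with the lower reaction energies and of 51% in the other half: in this class the two halves do not part clearly; this step is of the half with the higher reaction energies. Its class beside two others computed alike, in the order of their median reaction energies; each gives that median and the median of how far the bonds have come at the saddle points: a 1,3-dipolar cycloaddition of a nitrile imine to an alkyne, 149 steps: -107.9 kcal/mol, 15%; a hetero-Diels-Alder reaction of a diene with a heterodienophile, 614 steps: -15.4 kcal/mol, 43%; this step's class, 73 steps: +0.3 kcal/mol, 50%.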